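Let us start with what stands on the board. Partner A is `C=CC[N+:6](=[CH2:1])[O-:2]`, which bears C1, O2 and N6, and partner B is `C[C:3]#[C:9]Br`, which bears C3 and C9. In partner A the nitrogen N6 carries a formal positive charge, O2 a formal negative one, and C1 is a bare methylene end joined to N6 by a double bond. The allyl group hangs on N6, and its own double bond takes no part in this step. In partner B the triple bond has a methyl group on C3 and a bromine on C9.

The product is a five-membered ring. To close it, C1-C3 forms and O2-C9 forms. C1-N6 drops to a single bond, and C3-C9 drops to a double bond. So the methyl-bearing carbon ends up next to the methylene and the bromine-bearing carbon ends up on oxygen.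

That leaves us with questions. How close have the two pairs of atoms come at the saddle point? Has one new bond come further than the other? Which partner hands electrons to which?

We begin with geometry. The reacting atoms form a ring of five atoms there, and the optimised structure has lengths of 2.24 Å for C1-C3 and 2.15 Å for O2-C9 at the transition state. For scale, we set beside them C1-C3 measuring 1.51 Å at the product end of the path and O2-C9 measuring 1.36 Å.

Distances to carbon and to oxygen are awkward to set against each other, and for that we turn to bond orders; by bond order is meant the Wiberg bond order in the IAO basis, by charge the IAO charge, at B3LYP-D3(BJ)/def2-SVP. On that count, the bond order of C1-C3 at the transition state, 0.31, and that of O2-C9, 0.28, are about the same. Held against the product values, C1-C3 and O2-C9 are about equally far along at the transition state. Within the framework of partner B we find a bond order of 2.44 for C3-C9 at the transition state. As for where the saddle point lies, the transition state is early.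

Now the direction of electron flow. On the orbital side, the gap from the HOMO of partner B to the LUMO of partner A at B3LYP-D3(BJ)/def2-SVP, 6.1 eV, is smaller than the gap from the HOMO of partner A to the LUMO of partner B at B3LYP-D3(BJ)/def2-SVP, 6.5 eV. The charges give their own account: partner A has given up 0.06 e of charge at the transition state.

What is left is the cost and the destination. For the energies, what follows is electronic energy at PBE0-D3(BJ)/def2-SVP on geometries from B3LYP-D3(BJ)/def2-SVP in the gas phase wherever nothing else is named, with each barrier counted from the complex of the two partners. The climb to the saddle point comes out as a barrier in electronic energy above the complex of the two partners at PBE0-D3(BJ)/def2-SVP//B3LYP-D3(BJ)/def2-SVP in the gas phase that comes to 13.1 kcal/mol. Beyond it, the ring closes with a -55.6 kcal/mol reaction energy in electronic energy between the minima at the two ends of the path at PBE0-D3(BJ)/def2-SVP//B3LYP-D3(BJ)/def2-SVP in the gas phase. For steps of this kind the more reliable ωB97M-V/def2-TZVP puts the reaction energy about 4 kcal/mol higher than PBE0-D3(BJ)/def2-SVP does, which would make it about -52 kcal/mol for this step. ωB97M-V/def2-TZVP also gives this step a barrier of 17.6 kcal/mol.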